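For someone who sees only the structures, the first thing to catch the eye in `CC(=O)N(C)[C:5]1=[C:3](C)[N:8](C)[C:2](=[O:4])[C:10]1=[O:6]>>CC(=O)N(C)[C:5](/[C:3](C)=[N:8]/C)=[C:10]=[O:6].[C-:2]#[O+:4]` is a five-membered ring with two carbonyl groups side by side. As drawn, from left to right, this step is a loss of carbon monoxide from a pyrrole-2,3-dione to an imidoylketene.

What should happen to that ring? The forecaster reasoned that the ring carbonyl carbon C2 would lose both of its ring bonds at once and depart as carbon monoxide. It expected a ketene at C10 and an imine between C3 and N8 to remain in an open chain; as drawn, C3-C5 drops from a double to a single bond, while C5-C10 becomes double and C2-O4 triple.

How hard should that be? The forecaster thought that the acetamido group on C5 and the methyl on C3 would feed electron density into the forming ketene and imine, and it reasoned that this should pull the barrier down somewhat. The forecaster judged the breaking of two bonds with loss of carbon monoxide to be demanding all the same.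

Which of the two bonds should stretch farther? The forecaster argued that C2-C10 would be weakened by the electron-poor carbons at its two ends and would stretch farthest. The forecaster thought of N8-C2 as an amide bond reinforced by lone-pair donation from the methylated nitrogen, and it expected that bond to stay partly bonded at the transition state.

Where on the path should the saddle point sit? The forecaster pictured a ring well on its way to opening, beside an amide bond that persisted and a ketene not yet complete. It concluded that the transition state would be central.

Now the calculation, beginning with the shape of the path. The path has a single stage, and the saddle point carries a single imaginary frequency of 195i cm-1.

How long are the two ring bonds of C2 at that point? The optimised structures have N8-C2 measuring 1.40 Å at the reactant end of the path and then N8-C2 measuring 2.16 Å at the transition state. The forecast of 1.75 Å for N8-C2 was 0.41 Å too short.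

The other ring bond of C2 comes next. Here the calculation has C2-C10 measuring 1.57 Å at the reactant end of the path and then C2-C10 measuring 2.38 Å at the transition state. The forecast of 2.15 Å for C2-C10 was 0.23 Å too short.

The motion at the saddle point involves both ring bonds of C2, and of the stretching of the two breaking bonds in the imaginary mode, C2-C10 makes up 57%.

How far have the bonds come in electronic terms? For this question, bond orders are Wiberg bond orders in the IAO basis and charges are IAO charges. The bond order of N8-C2 at the transition state, 0.28, is larger than that of C2-C10, 0.18. Around these two, the computed transition state has a bond order of 1.73 for N8-C3 at the transition state, a bond order of 2.35 for C2-O4 and a bond order of 2.03 for C10-O6. The departing carbon C2 carries a charge of 0.38 e on C2 at the reactant end of the path and then a charge of 0.16 e on C2 at the transition state.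

Measured against the two ends of the path, N8-C2 has made 77% of its change in bond order, and C2-C10 has made 80% of its change in bond order. The two breaking bonds have made 78% of their change in bond order on average. Concerning the look of the transition state, the blind forecast that the transition state would be central does not hold: this is a late transition state.

That leaves the energies, and how high the climb is. What follows is free energy (harmonic, 1 M) at B3LYP-D3(BJ)/def2-SVP in the gas phase wherever nothing else is named, with each barrier counted from the reactant at its lowest located minimum. Between the two ends of the step, the calculation arrives at a reaction energy of 31.1 kcal/mol in free energy (harmonic, 1 M) between the separate, relaxed molecules of the two sides at B3LYP-D3(BJ)/def2-SVP in the gas phase. The climb to the saddle point comes out as a 43.4 kcal/mol barrier in free energy (harmonic, 1 M) above the reactant at its lowest located minimum at B3LYP-D3(BJ)/def2-SVP in the gas phase. The blind forecast of 32.0 kcal/mol for the barrier in free energy (harmonic, 1 M) above the reactant at its lowest located minimum at B3LYP-D3(BJ)/def2-SVP in the gas phase was 11.4 kcal/mol too low. For steps of this kind the more reliable ωB97M-V/def2-TZVP puts the reaction energy about 11 kcal/mol lower than B3LYP-D3(BJ)/def2-SVP does, which would make it about +20 kcal/mol in free energy for this step.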